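The question is which way round `CCC/[C:2](C)=[S+:6]/[O-:9]` adds across the triple bond of `COC(=O)C[C:4]#[CH:3]`, and what differs between the two transition states.

In the first molecule, C2 carries a methyl group and a propyl group and is double-bonded to S6. S6 carries a formal positive charge and is bonded to O9, which carries a formal negative charge. In the second molecule, C3 is the terminal alkyne carbon and bears a hydrogen, while C4 carries a methylene group that leads on to the methyl ester. The triple bond between C3 and C4 thus has two unlike ends, and the fork lies there.

On the substituted carbon at carbon path, drawn as `CCC/[C:2](C)=[S+:6]/[O-:9].COC(=O)C[C:4]#[CH:3]>>CCC[C@:2]1(C)[S:6][O:9][CH:3]=[C:4]1CC(=O)OC`, C2-C4 and O9-C3 form. On the substituted carbon at oxygen path, drawn as `CCC/[C:2](C)=[S+:6]/[O-:9].COC(=O)C[C:4]#[CH:3]>>CCC[C@:2]1(C)[S:6][O:9][C:4](CC(=O)OC)=[CH:3]1`, C2-C3 and O9-C4 form. Each product holds a five-membered ring of C2, S6, O9, C3 and C4, with S6 still bonded to O9. In both products C2-S6 drops to a single bond and the triple bond has become a double bond. The two products differ in the place of the ester side chain: it stands on the ring carbon joined to C2 in one and on the ring carbon joined to O9 in the other.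

A note on terms: the bond orders are of Wiberg's kind, in the IAO basis and the charges are IAO charges, at B3LYP-D3(BJ)/def2-SVP. Three questions are open. How long are the new bonds at each transition state? How high is each barrier? Which charges differ between the two transition states?

At each transition state the reacting atoms form a ring of five atoms, and the transition state is early in both paths. The optimised saddle point of the carbon-to-carbon pairing has lengths of 2.33 Å for C2-C4 and 2.04 Å for O9-C3 at the transition state of the substituted carbon at carbon path. There, at the transition state of the substituted carbon at carbon path, C2-C4 and O9-C3 are about equally far along. The opposite pairing has lengths of 2.13 Å for C2-C3 and 2.24 Å for O9-C4 at the transition state of the substituted carbon at oxygen path.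

Now the energies: energies are given in electronic energy at ωB97M-V/def2-TZVP//B3LYP-D3(BJ)/def2-SVP in the gas phase, unless something else is named, and a barrier is counted from the separated molecules. Going from the substituted carbon at oxygen path to the substituted carbon at carbon path raises the barrier in electronic energy above the separated molecules at ωB97M-V/def2-TZVP//B3LYP-D3(BJ)/def2-SVP in the gas phase by 3.5 kcal/mol, from 22.0 kcal/mol to 25.5 kcal/mol. On these numbers, the substituted carbon at oxygen path is favoured over the substituted carbon at carbon path, of the paths computed. With the functional used for the geometries, the barrier in electronic energy above the separated molecules at B3LYP-D3(BJ)/def2-SVP in the gas phase on the substituted carbon at carbon path, 14.6 kcal/mol, is higher than that on the substituted carbon at oxygen path, 11.7 kcal/mol. On the product side, the reaction energy in electronic energy between the separate, relaxed molecules of the two sides at ωB97M-V/def2-TZVP//B3LYP-D3(BJ)/def2-SVP in the gas phase on the substituted carbon at carbon path, -49.8 kcal/mol, is higher than that on the substituted carbon at oxygen path, -51.3 kcal/mol.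

The charges remain. At the atom that both paths share as a carbon partner, the charge on C2 at the transition state of the substituted carbon at oxygen path, -0.08 e, and that at the transition state of the substituted carbon at carbon path, -0.09 e, are about the same. The two alkyne carbons carry -0.11 e on C4 at the transition state of the substituted carbon at carbon path and -0.11 e on C3. In the opposite orientation they carry -0.25 e on C3 at the transition state of the substituted carbon at oxygen path and 0.06 e on C4. At the oxygen, the charge on O9 at the transition state of the substituted carbon at carbon path, -0.69 e, is more positive than that at the transition state of the substituted carbon at oxygen path, -0.74 e.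

Does the charge on O9 at the transition state go along with the barrier?

In this pair the lower barrier in electronic energy above the separated molecules at ωB97M-V/def2-TZVP//B3LYP-D3(BJ)/def2-SVP in the gas phase goes with the more negative charge on O9 at the transition state.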